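`[H]/N=C(\C)[C:6](=C)/[C:7](=[CH:9]\C)[NH2:2]`

Start with the groups on the reacting carbons. C7 carries the amino group, N2, and is doubly bonded to C9. C9 carries a methyl group and one hydrogen. C6 is joined to C7, has a methylene end doubly bonded to it, and also holds the carbon of an imine group, which bears a methyl group of its own. The reaction as drawn is `[H]/N=C(\C)[C:6](=C)/[C:7](=[CH:9]\C)[NH2:2]>>[H]/N=C(\C)[C:6](=C)[CH:9](C)[C-:7]=[NH2+:2]`.

Reading across the arrow, C6 has moved from C7 to C9. The C6-C9 bond forms and the C7-C6 bond breaks. C7-C9 drops to a single bond, and C7-N2 rises to a double bond. C7 is left with only C9 and N2 as partners. The reactant carries no formal charges, while the product is drawn with a minus on C7 and a plus on N2. The imine group and the methylene end look the same on both sides of the arrow.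

The forecaster reasoned that this direction would be strongly uphill. It expected the reactant to give up the conjugation of its amino lone pair and to end with separated charges. From that, one would expect a late transition state, close to the product. The forecaster pictured C6 bridging C7 and C9 in a three-membered arrangement. The forecaster thought the old bond must loosen before the new one could reach bonding distance, so it expected C7-C6 to lengthen ahead of the shortening of C6-C9. Both changes were expected to run as one continuous event through a single saddle point. The forecaster inferred the height of the barrier from the lost conjugation and the charge separation.

Now to the path itself. Barriers are counted from the minimum at the reactant end of the path; unless something else is named they are given in electronic energy, in the gas phase, at B3LYP-D3(BJ)/def2-SVP. By bond order is meant the Wiberg bond order in the IAO basis. The two bonds to watch are C6-C9, the new one, and C7-C6, the one that goes. Look at the distances from C6 to its two neighbours near the start of the stretch: at 2% of the stretch of the path in which the bonds change the electronic energy at B3LYP-D3(BJ)/def2-SVP in the gas phase is 42.1 kcal/mol above the minimum at the reactant end of the path, with C6-C9 at 2.16 Å (bond order 0.09), C7-C6 at 1.51 Å (0.98).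

How high does the path go? The climb comes out as a 64.9 kcal/mol barrier in electronic energy above the minimum at the reactant end of the path at B3LYP-D3(BJ)/def2-SVP in the gas phase. Next to it stands a 65.8 kcal/mol barrier in electronic energy above the minimum at the reactant end of the path at ωB97M-V/def2-TZVP//B3LYP-D3(BJ)/def2-SVP in the gas phase. The blind forecast of 58.0 kcal/mol for the barrier in electronic energy above the minimum at the reactant end of the path at B3LYP-D3(BJ)/def2-SVP in the gas phase was 6.9 kcal/mol too low.

Where does the transition state lie on the path? The transition state lies at 41% of the stretch of the path in which the bonds change. The blind forecast that the transition state would be late does not hold: judged by how far the bond changes have come, the transition state is central.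

And how do the two bonds share the work? C6-C9 reaches half of its change at 35% of the stretch of the path in which the bonds change, and C7-C6 reaches half of its change at 59% of that stretch. For the sequence of the two bonds, the blind forecast that C7-C6 would change before C6-C9 along the path does not hold: along the path C7-C6 lags behind C6-C9. Regarding the course of the path, the forecast that the path would run in one stage holds: the path runs in one stage.

The same two distances from C6 are worth one more look near the close of the stretch: at 99% of the stretch of the path in which the bonds change the electronic energy at B3LYP-D3(BJ)/def2-SVP in the gas phase is 45.2 kcal/mol above the minimum at the reactant end of the path, with C6-C9 at 1.53 Å (bond order 0.93), C7-C6 at 2.20 Å (0.08). At 99% of that stretch the path is not yet at its end: the energy there lies 6.7 kcal/mol above the minimum at the product end of the path. The calculation gives a 38.5 kcal/mol reaction energy in electronic energy between the minima at the two ends of the path at B3LYP-D3(BJ)/def2-SVP in the gas phase.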